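`[H]/N=[C:6](\[C:3](C)=[N:7]\N)[CH2:2]N`

At the saddle point the reacting atoms C2, C6, C3 and N7 form a ring of four atoms, and every bond that changes lies in it. The reactant is `[H]/N=[C:6](\[C:3](C)=[N:7]\N)[CH2:2]N`. In it the methylene carbon C2, which carries an amino group, is bonded to the imine carbon C6. C6 is joined to C3, and C3 bears a methyl group and a double bond to N7, the hydrazone nitrogen with its own amino group.

What has to happen on the way to `C[C:3]([N:7](N)[CH2:2]N)=[C:6]=N`? C2-C6 breaks and C2-N7 forms, so the aminomethyl group moves from carbon to nitrogen across the C6-C3-N7 chain. C3-N7 drops to a single bond, and C3-C6 rises to a double bond. In the product C6 holds two double bonds, to C3 and to its own nitrogen, and N7 carries three single bonds.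

On which structures do the energies rest? The saddle point and the minima on either side of it were optimised at B3LYP-D3(BJ)/def2-SVP in the gas phase, and any other level enters as a single point on those structures. For the energies a convention is needed: what follows is electronic energy at B3LYP-D3(BJ)/def2-SVP in the gas phase wherever nothing else is named, with each barrier counted from the minimum at the reactant end of the path.

How high is the saddle point above the reactant minimum? For the migration of C2 the calculation finds a barrier of 85.4 kcal/mol in electronic energy above the minimum at the reactant end of the path at B3LYP-D3(BJ)/def2-SVP in the gas phase. Where does the product minimum lie? The same optimisations lead to a 28.4 kcal/mol reaction energy in electronic energy between the minima at the two ends of the path at B3LYP-D3(BJ)/def2-SVP in the gas phase.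

What does the next level say of the same step? The single points yield a barrier of 94.7 kcal/mol in electronic energy above the minimum at the reactant end of the path at M06-2X/def2-TZVP//B3LYP-D3(BJ)/def2-SVP in the gas phase. Set against the geometry's own level, going from B3LYP-D3(BJ)/def2-SVP to M06-2X/def2-TZVP//B3LYP-D3(BJ)/def2-SVP, in electronic energy in the gas phase, raises the barrier, counted from the minimum at the reactant end of the path, by 9.2 kcal/mol. Between the two ends of the path this level has a 25.8 kcal/mol reaction energy in electronic energy between the minima at the two ends of the path at M06-2X/def2-TZVP//B3LYP-D3(BJ)/def2-SVP in the gas phase.

And the remaining level? Its single points come to a barrier of 95.1 kcal/mol in electronic energy above the minimum at the reactant end of the path at ωB97M-V/def2-TZVP//B3LYP-D3(BJ)/def2-SVP in the gas phase, along with a 27.1 kcal/mol reaction energy in electronic energy between the minima at the two ends of the path at ωB97M-V/def2-TZVP//B3LYP-D3(BJ)/def2-SVP in the gas phase. As for the shift, going from B3LYP-D3(BJ)/def2-SVP to ωB97M-V/def2-TZVP//B3LYP-D3(BJ)/def2-SVP, in electronic energy in the gas phase, raises the barrier, counted from the minimum at the reactant end of the path, by 9.7 kcal/mol.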